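`CC(=O)[N-:1]/[N+:9](C)=[N:6]/C.CC(=O)O[CH:7]=[CH2:8]`

N6-C8 and N1-C7 are the two bonds to make in `CC(=O)[N-:1]/[N+:9](C)=[N:6]/C.CC(=O)O[CH:7]=[CH2:8]>>CC(=O)O[C@H:7]1[N:1](C(C)=O)[N:9](C)[N:6](C)[CH2:8]1`. As drawn, from left to right, this step is a 1,3-dipolar cycloaddition of an azimine to an alkene. Left side, first molecule: an open chain of three nitrogens, N1, N9 and N6. N1 carries an acetyl group and the formal negative charge. N9, the middle atom, carries a methyl group and the formal positive charge, and it is double-bonded to N6, which carries the other methyl group. Left side, second molecule: vinyl acetate, with C7 double-bonded to C8. C7 bears the acetoxy group through its oxygen, plus one hydrogen; C8 is the methylene end, with two hydrogens. On the right there is one neutral molecule, a saturated five-membered ring of three nitrogens and two carbons. Its ring order is C7, N1, N9, N6, C8, closing back on C7. N6-N9 drops to a single bond, and C8-C7 drops to a single bond as well. Both formal charges are gone on the right. C7 now has four different neighbours, and the product is drawn with one configuration there. Reaction energies are differences between the separate, relaxed molecules of the two sides; both levels are run on one set of geometries, from B3LYP-D3(BJ)/def2-SVP; the comparison is of electronic energies in the gas phase. This step's reaction energy reads -51.9 kcal/mol at M06-2X/def2-TZVP and -54.3 kcal/mol at ωB97M-V/def2-TZVP; that is a shift of -2.4 kcal/mol. Within the class, over 232 counted steps, the shift has its median at -2.1 kcal/mol; -2.6 kcal/mol to -1.2 kcal/mol holds eight of ten; this step is among those counted and lies inside that span. For a further step of this class, take 2.1 kcal/mol off the value at M06-2X/def2-TZVP, and the result estimates that step's reaction energy at ωB97M-V/def2-TZVP, give or take 0.9 kcal/mol, that span's farthest reach from its median; it is the shift's spread that the margin measures: how near either level comes to the true value is another matter. This step by the rule: -51.9 kcal/mol less 2.1 kcal/mol comes to -54.0 kcal/mol; at ωB97M-V/def2-TZVP the calculation gives -54.3 kcal/mol; the difference, 0.3 kcal/mol, is inside the margin.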